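`CC(C)C[C:4]1=[C:6](C)[CH2:9][S@@:8](=O)[O:7][CH2:1]1`

Two bonds have to break in this step, C9-S8 and C1-O7, and the drawing marks none that has to form between atoms not yet joined. The reaction as drawn is `CC(C)C[C:4]1=[C:6](C)[CH2:9][S@@:8](=O)[O:7][CH2:1]1>>CC(C)C[C:4]([C:6](C)=[CH2:9])=[CH2:1].O=[S:8]=[O:7]`. As drawn, from left to right, this step is a retro-hetero-Diels-Alder loss of sulfur dioxide from a sultine to a diene.

The reactant is a six-membered ring made up of C1, C4, C6, C9, S8 and O7, with its one carbon-carbon double bond between C4 and C6. C4 carries the isobutyl group and C6 a methyl group. S8 carries an oxygen outside the ring and sits between C9 and O7, while C1 and C9 are the two methylene carbons of the ring. Loss of C9-S8 and C1-O7 leaves two molecules, the diene `[CH2:9]=[C:6](C)[C:4](=[CH2:1])CC(C)C` and sulfur dioxide, `O=[S:8]=[O:7]`. In the diene, C1 and C9 are the methylene ends, and C4 and C6 are the inner carbons, still joined to each other and still bearing their groups. C9-C6 rises to a double bond, C4-C1 rises to a double bond, and C6-C4 drops to a single bond. O7-S8 rises to a double bond, and S8 keeps its other oxygen. Every bond of the two products joins atoms that are already neighbours in the ring. At the transition state the reacting atoms form a ring of six atoms, and the calculation describes this arrangement as endo.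

Unless the sentence names something else, read every energy as electronic energy at B3LYP-D3(BJ)/def2-SVP in the gas phase and every barrier as measured from the minimum at the reactant end of the path. The bond orders are of Wiberg's kind, in the IAO basis and the charges are IAO charges.

On the climb, the bonds to watch are C9-S8 and C1-O7, and the point at 25% of the stretch of the path in which the bonds change has an electronic energy at B3LYP-D3(BJ)/def2-SVP in the gas phase of 14.4 kcal/mol above the minimum at the reactant end of the path, with 2.11 Å for C9-S8 (bond order 0.59), 1.80 Å for C1-O7 (0.61). Where does the transition state lie? The transition state lies at 39% of the stretch of the path in which the bonds change. How high does the energy stand there? The calculation gives a 16.8 kcal/mol barrier at B3LYP-D3(BJ)/def2-SVP in the gas phase, in electronic energy, above the minimum at the reactant end of the path. Beside it stands a 20.5 kcal/mol barrier at ωB97M-V/def2-TZVP//B3LYP-D3(BJ)/def2-SVP in the gas phase, in electronic energy, above the minimum at the reactant end of the path. What share of the change in bond order have the two breaking bonds made at that point? The two breaking bonds have made 53% of their change in bond order at the transition state, on average: by that measure (under 40% early, over 60% late) it is central; where it lies on the way, in per cent of the stretch, is another measure. The path has a single stage.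

How much is left of C9-S8 and C1-O7 where the stretch in which the bonds change runs out? The point at 100% of the stretch of the path in which the bonds change has an electronic energy at B3LYP-D3(BJ)/def2-SVP in the gas phase of 8.1 kcal/mol above the minimum at the reactant end of the path, with 2.76 Å for C9-S8 (bond order 0.10), 2.68 Å for C1-O7 (0.05). At 100% of that stretch the path is not yet at its end: the energy there lies 2.5 kcal/mol above the minimum at the product end of the path. The step has a reaction energy of 5.6 kcal/mol at B3LYP-D3(BJ)/def2-SVP in the gas phase, in electronic energy, between the minima at the two ends of the path.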